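Groups first. In `CC[C:1](C)=[N+:9]=[N-:5]`, C1 is the diazo carbon and carries an ethyl group and a methyl group; N9 is the central nitrogen with the formal plus charge, and N5 is the terminal nitrogen with the formal minus charge. In `NC(=O)[CH:4]=[CH2:7]`, the alkene carbon C4 carries one hydrogen and the carboxamide group, and C7 is a methylene end. On the other side stands `CC[C@@:1]1(C)[N:9]=[N:5][C@H:4](C(N)=O)[CH2:7]1`, one molecule with no formal charges and a five-membered ring made of C1, N9, N5, C4 and C7. As drawn, from left to right, this step is a 1,3-dipolar cycloaddition of a diazo compound to an alkene.

Two bonds are new on the product side: C1-C7 forms between the diazo carbon and the methylene end, and N5-C4 forms between the terminal nitrogen and the carbon bearing the carboxamide group. C1-N9 drops to a single bond. C7-C4 drops to a single bond. Both of those double bonds are gone as drawn, while their atoms stay joined. Neither reactant has a stereocentre, and the product has two as drawn: C1, with its ethyl and methyl groups, and C4, with its hydrogen and carboxamide group.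

All energies are electronic energies in the gas phase; reaction energies are differences between the separate, relaxed molecules of the two sides; one set of geometries, optimised at B3LYP-D3(BJ)/def2-SVP, serves both levels. This step's reaction energy reads -40.9 kcal/mol at M06-2X/def2-TZVP and -44.9 kcal/mol at ωB97M-V/def2-TZVP: the reaction energy shifts by -4.0 kcal/mol. For this class (719 counted steps), the median shift is -4.3 kcal/mol, with eight of ten between -4.9 kcal/mol and -3.6 kcal/mol; this step, one of those counted, lies inside that span. On a further step of the class, its reaction energy at M06-2X/def2-TZVP less 4.3 kcal/mol stands for the one at ωB97M-V/def2-TZVP, give or take 0.7 kcal/mol, as far as that span reaches from the median; it is the shift's spread that the margin measures: how near either level comes to the true value is another matter. Worked on this step, -40.9 kcal/mol less 4.3 kcal/mol makes -45.2 kcal/mol, against -44.9 kcal/mol at ωB97M-V/def2-TZVP, a gap of 0.3 kcal/mol, inside the margin.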